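The drawn structure is `COc1cc(NC(=O)c2c[cH:7][c:4](-[c:3]3[cH:6]ccc[c:10]3C(F)(F)[F:8])[c:9]([CH2:2]OC(C)=O)c2)ccc1S(N)(=O)=O`. Behind energies and geometries stands OrbMol v2, a neural network potential. Begin at the far end, on the benzene ring that carries a methoxy group and, on the neighbouring ring carbon, a primary sulfonamide. Opposite the sulfonamide on this ring sits an amide nitrogen, which bears a hydrogen. The amide carbonyl carbon attaches to another benzene ring, the central ring of the molecule. Directly opposite that attachment on the central ring lies C4. C4 is bonded to C3, a carbon of the last benzene ring, and this single bond C3-C4 is the moving part. Start and end are drawn alike, and no bond forms or breaks along the way.

What happens here is a biaryl-type turn through the plane. Of the four atoms beside the axis, C10 bears a trifluoromethyl group, C6 bears a hydrogen, C9 bears a methylene carbon and C7 bears a hydrogen. That methylene carbon carries an acetate ester through its oxygen. Going through the plane brings C10 past C7 and C6 past C9. Only this passage was computed, not the one that brings C10 past C9.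

The drawing leaves several questions open. How far do the ring planes turn on the way to the top of the barrier? Which contact is tightest on each edge? Do the bond C3-C4 and the angle at C4 give way? What does the passage cost, and do the start and the end lie level?

The angle between the two ring planes reads 1° at the top of the barrier, against about 75° in the starting form and about 85° in the final form. The torsion angle C10-C3-C4-C9 measures -178° at the top of the barrier. The label F8 marks a fluorine of the trifluoromethyl group, and H2 sits on the methylene carbon attached to C9. On the edge where C10 faces C7, the closest contact at the top of the barrier is F8···H7 at 2.01 Å. Where C6 passes C9, the nearest approach is H6···H2 at 1.88 Å. In the starting form the angle C3-C4-C9 is 121°, at the top of the barrier 125°, in the final form 121°. In the starting form C3-C4 is 1.49 Å, at the top of the barrier 1.52 Å, in the final form 1.49 Å. The same calculation supplies all of these geometries. The potential stands in for ωB97M-V/def2-TZVPD. The energies come next, read along the same path. Counting starts at the first minimum, with gas-phase electronic energy, unless noted. The passage takes a 22.5 kcal/mol barrier in electronic energy and carries a barrier of 24.4 kcal/mol in free energy at 298 K, low modes after Grimme. The path began from one initial conformer. End minus start comes to 0.3 kcal/mol in electronic energy, and the two count as level. In free energy at 298 K the end lies at -0.1 kcal/mol against the start.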